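How far do the structures alone carry you in this step: `CO[C:7][O:9]C.CC[C:8](C(=O)OC)=[CH2:4]>>CC[C@:8]1(C(=O)OC)[C@:7](OC)([O:9]C)[CH2:4]1`?

The first thing the forecaster reasoned was that both oxygen lone pairs should donate into the empty orbital at C7. That donation should leave a nucleophilic carbene with a high-lying filled orbital and a poor electrophilic site. You can check in the drawing what this thought starts from. C7 carries two methoxy groups. C4 is a methylene end, and C8 bears an ethyl group and the ester group. C7-C4 and C7-C8 are the new bonds, and C4-C8 drops to a single bond.

The step drawn here, read from left to right, is an addition of a singlet carbene to an alkene (cyclopropanation).

Partner A is `CO[C:7][O:9]C`, which bears C7 and O9, and partner B is `[CH2:4]=[C:8](CC)C(=O)OC`, which bears C4 and C8.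

Now follow the forecaster a little further. The forecaster reasoned that the ester group should pull density out of the double bond. It thought that C4 would then be the carbon an incoming nucleophile prefers, since attack there would place the developing negative charge on C8 beside the ester group. The forecaster expected the filled orbital of C7 to lean toward C4. The bond to C8 should trail behind it. The forecaster argued that partner A and partner B should make a well-matched pair. It also expected partner A to be reluctant to give up its lone-pair donation, and that reluctance should cost energy on the way to the saddle point. From all this the forecaster guessed a barrier, a length for C7-C4 and a length for C7-C8, and it concluded that the transition state would be early.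

Let us now go through the calculation one item at a time, and begin with geometry, the easiest thing to picture. The saddle point has C7-C4 at 2.00 Å at the transition state, and the forecast of 2.05 Å for C7-C4 came out 0.05 Å too long, which counts as a hit. The second forming bond comes next. The same optimised structure has C7-C8 at 2.68 Å; the forecast of 2.75 Å for C7-C8 came out 0.07 Å too long, which counts as a hit. For scale, the calculation gives C7-C4 at 1.48 Å at the product end of the path and C7-C8 at 1.53 Å.

Lengths are one yardstick, and there is a second one, which needs a short definition. Charges are IAO charges and bond orders are Wiberg bond orders in the IAO basis, at B3LYP-D3(BJ)/def2-SVP. The optimised saddle point carries a bond order of 0.46 for C7-C4 at the transition state and a bond order of 0.23 for C7-C8. The same structure carries a bond order of 1.45 for C4-C8 and a bond order of 1.28 for C7-O9. Now set the forming bonds against their goal: C7-C4 has covered 46% of the way to its product bond order, and C7-C8 has covered 25% of the way to its product bond order. The two forming bonds have made 36% of their change in bond order on average, and the calculation reports a synchronicity of 0.70 at the transition state. The path runs in one stage, and along the path C7-C8 lags behind C7-C4. The blind forecast that the transition state would be early holds: this is an early transition state.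

Charges are worth reading in pairs, each atom beside its own starting value. The calculation sets C7 with a charge of 0.08 e at the reactant end of the path beside C7 with a charge of 0.21 e at the transition state. The second pair is C4 with a charge of -0.25 e at the reactant end of the path and C4 with a charge of -0.22 e at the transition state. The third pair is C8 with a charge of -0.04 e at the reactant end of the path and C8 with a charge of -0.10 e at the transition state.

Then come the frontier orbitals of the separate partners. Partner A brings the HOMO of partner A at -6.0 eV at B3LYP-D3(BJ)/def2-SVP, and partner B brings the LUMO of partner B at -1.3 eV at B3LYP-D3(BJ)/def2-SVP. The gap from the HOMO of partner B to the LUMO of partner A at B3LYP-D3(BJ)/def2-SVP, 7.5 eV, is larger than the gap from the HOMO of partner A to the LUMO of partner B at B3LYP-D3(BJ)/def2-SVP, 4.7 eV.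

Now we can talk about cost, and energies need a convention of their own. The level is ωB97M-V/def2-TZVP//B3LYP-D3(BJ)/def2-SVP in the gas phase and the energies are given in electronic energy, unless something else is named; a barrier is counted from the complex of the two partners. Each partner has to bend into its shape at the saddle point, and the electronic distortion energy of partner B at B3LYP-D3(BJ)/def2-SVP in the gas phase, 6.1 kcal/mol, is larger than that of partner A, 2.0 kcal/mol. Opposite that cost stands an electronic interaction energy of -6.7 kcal/mol between the two distorted partners at the transition state at B3LYP-D3(BJ)/def2-SVP in the gas phase. Over the whole step, the calculation arrives at a -33.2 kcal/mol reaction energy in electronic energy between the minima at the two ends of the path at ωB97M-V/def2-TZVP//B3LYP-D3(BJ)/def2-SVP in the gas phase.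

That leaves the height of the saddle point itself, so let us take the methods in turn. On the geometries optimised at B3LYP-D3(BJ)/def2-SVP, the saddle point's and those of the minima on both sides, the barrier in electronic energy above the complex of the two partners in the gas phase comes to 7.8 kcal/mol at B3LYP-D3(BJ)/def2-SVP, 7.6 kcal/mol at B3LYP-D3(BJ)/6-31G(d), 12.5 kcal/mol at M06-2X/def2-TZVP, 7.9 kcal/mol at PBE0-D3(BJ)/def2-TZVP and 14.9 kcal/mol at ωB97M-V/def2-TZVP. The blind forecast of 9.0 kcal/mol for the barrier in electronic energy above the complex of the two partners at ωB97M-V/def2-TZVP//B3LYP-D3(BJ)/def2-SVP in the gas phase came out 5.9 kcal/mol too low.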